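`C[C:3]1=[C:2](c2cccc([N+](=O)[O-])c2)[CH2:5]O[CH2:9]1>>C[c:3]1[c:2](-c2cccc([N+](=O)[O-])c2)[cH:5]o[cH:9]1.[H][H]`

`C[C:3]1=[C:2](Oc2ccccc2)[CH2:5]O[CH2:9]1>>C[c:3]1[c:2](Oc2ccccc2)[cH:5]o[cH:9]1.[H][H]`

Taken from left to right as drawn, the one reaction is a loss of dihydrogen from a five-membered ring (a 1,4-elimination across the ring) and so is the other.

In both the 3-nitrophenyl member and the phenoxy member, the left-hand side is one molecule with a five-membered ring that holds one oxygen atom and one carbon-carbon double bond. The ring oxygen stands between C5 and C9, and these two carbons each bear two hydrogens, among them H5 on C5 and H9 on C9. C3 carries a methyl group. The right-hand side of each reaction is two molecules: dihydrogen and a furan ring that keeps the substituents of C2 and C3. H5-H9 is the new bond. H5-C5 breaks and C9-H9 breaks. In the ring as drawn on the right-hand side, C5-C2 rises to a double bond, C3-C9 rises to a double bond, and C2-C3 drops to a single bond. The one group that is changed stands on C2, on both sides of each reaction. C2 is an atom of C5-C2 and of C2-C3, with C3 and C5 as its neighbours in the ring. The 3-nitrophenyl member has a benzene ring bonded directly to C2, with its nitro group meta to that bond. The phenoxy member has an oxygen bonded to C2, and that oxygen carries a phenyl ring.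

Two reaction energies within 1.0 kcal/mol of each other are too close to call; otherwise the more negative one is named as the lower; right-hand side less left-hand side, taken between the separate, relaxed molecules of the two sides: that is either member's reaction energy; neither the level nor the medium changes: each number is a reaction energy at B3LYP-D3(BJ)/def2-SVP in the gas phase; structures are not part of the comparison: reactants and products are those of B3LYP-D3(BJ)/def2-SVP, and so are the harmonic frequencies; each free energy is that of ideal gases at 1 atm and 298.15 K; two product molecules have more free motion than the one reactant had, and only the free energy counts that gain of entropy.

The reaction energies in electronic energy are 14.2 kcal/mol (the 3-nitrophenyl member) and 15.5 kcal/mol (the phenoxy member): the 3-nitrophenyl member is lower in reaction energy by 1.3 kcal/mol.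

The 3-nitrophenyl member has a reaction energy of 0.2 kcal/mol in free energy, the phenoxy member one of 1.5 kcal/mol: the 3-nitrophenyl member is lower in reaction energy by 1.3 kcal/mol.

On paper, the phenoxy member's reaction forwards and the 3-nitrophenyl member's backwards add up to an exchange, whose energy is the phenoxy member's reaction energy less the 3-nitrophenyl member's.

The 3-nitrophenyl member's reaction energy shifts by -14.0 kcal/mol between electronic energy and free energy; the phenoxy member's shifts by -14.0 kcal/mol: the difference stays at +1.3 kcal/mol, the same to the tenth.

The count for this class covers 213 pairs built from 178 reactions: the median shift of a reaction energy is 14.7 kcal/mol in size, the median change of a difference 0.2 kcal/mol; eight in ten differences change by 0.4 kcal/mol or less; of 88 pairs with a lower member in electronic energy, that member is still the lower in free energy in 74, the other one in none, and the call is too close in 14; that count includes this pair.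

If a further pair from the class is to be judged, no correction is applied: the difference in electronic energy is taken over in free energy, and eight times out of ten that misses by 0.4 kcal/mol or less; of the 88 ranked pairs the ranking survives in 74; one reaction energy alone shifts by 14.7 kcal/mol in the median, at least double the 0.2 kcal/mol of a difference; the counts compare one setting with the other and give no verdict on the harmonic treatment.

In this pair the difference is the same to the tenth at both settings, within the rule's 0.4 kcal/mol; and the 3-nitrophenyl member keeps the lower reaction energy from electronic energy to free energy.

How often such an estimate holds was counted on some computed cases of the class; for further cases it may hold less often.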